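`CC(=O)[N-:8][N+:1](C)=[CH2:5].CS[C:9]#[C:7]C`

Two bonds have to be made in this step, C5-C9 and N8-C7, and none has to be broken. In `CC(=O)[N-:8][N+:1](C)=[CH2:5]` the methylene carbon C5 is drawn with a double bond to the positively charged N1, and N1 is joined to N8, which carries the formal negative charge and the acetyl group. In `CS[C:9]#[C:7]C` the triple bond runs between C9, which bears the methylthio group, and C7, which bears a methyl group. When C5-C9 forms and N8-C7 forms, a ring closes through C5, N1, N8, C7 and C9. The product `CS[C:9]1=[C:7](C)[N:8](C(C)=O)[N:1](C)[CH2:5]1` is a five-membered ring. In it C5-N1 drops to a single bond, and C9-C7 drops to a double bond. Both formal charges of the first molecule are gone in the product as drawn.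

The saddle point and the minima on both sides of it were optimised at B3LYP-D3(BJ)/def2-SVP in the gas phase; each of the other levels is a single point on those geometries. What remains open is a matter of numbers. How high is the barrier for closing this ring? By how much does that number differ when the energies are taken at another level? A convention comes before any energy: unless something else is named, an energy here is an electronic energy at B3LYP-D3(BJ)/def2-SVP in the gas phase, and a barrier is counted from the separated molecules.

The shifts are taken in turn, beginning with the level that keeps the basis set of the geometry. In the calculation, set against B3LYP-D3(BJ)/def2-SVP, PBE0-D3(BJ)/def2-SVP//B3LYP-D3(BJ)/def2-SVP moves the barrier, counted from the separated molecules, by 0.7 kcal/mol, which counts as about the same, both in electronic energy in the gas phase. For the second of the other levels, set against B3LYP-D3(BJ)/def2-SVP, M06-2X/6-311+G(d,p)//B3LYP-D3(BJ)/def2-SVP raises the barrier, counted from the separated molecules, by 3.5 kcal/mol, both in electronic energy in the gas phase. For the third, set against B3LYP-D3(BJ)/def2-SVP, ωB97X-D/def2-TZVP//B3LYP-D3(BJ)/def2-SVP raises the barrier, counted from the separated molecules, by 6.3 kcal/mol, both in electronic energy in the gas phase.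

The barriers themselves come next. At the geometry's own level the computed result is a 5.7 kcal/mol barrier in electronic energy above the separated molecules at B3LYP-D3(BJ)/def2-SVP in the gas phase. The single points then give a 5.0 kcal/mol barrier in electronic energy above the separated molecules at PBE0-D3(BJ)/def2-SVP//B3LYP-D3(BJ)/def2-SVP in the gas phase. Next in the order stands a 9.2 kcal/mol barrier in electronic energy above the separated molecules at M06-2X/6-311+G(d,p)//B3LYP-D3(BJ)/def2-SVP in the gas phase. The series closes with a 12.0 kcal/mol barrier in electronic energy above the separated molecules at ωB97X-D/def2-TZVP//B3LYP-D3(BJ)/def2-SVP in the gas phase.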